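In `CC[SiH2:8][O:9]/[CH:4]=[CH:2]\[C:5](C)=[O:3]>>CC[SiH2:8][O:3]/[C:5](C)=[CH:2]\[CH:4]=[O:9]` one bond has to be made, O3-Si8, and one has to be broken, O9-Si8. Silicon changes oxygens, and it keeps its ethyl group and its two hydrogens throughout.

What lies between the two oxygens? In the reactant O9 is bonded to Si8 and to C4, C4 is doubly bonded to C2, C2 is singly bonded to C5, and C5 is doubly bonded to O3 and carries a methyl group. The chain therefore runs O9, C4, C2, C5, O3, with one hydrogen each on C4 and C2. As drawn, O9 and C5 stand on the same side of the C2-C4 double bond.

What must the chain do when silicon changes oxygens? O9 keeps C4 as its one remaining neighbour, so C4-O9 rises to a double bond. O3 takes on Si8 as a second neighbour, so O3-C5 drops to a single bond. Carbon keeps four bonds at C4 and at C5, so C2-C4 drops to a single bond and C5-C2 rises to a double bond.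

What structure does that give? Si8 is now bonded to O3, C5 still carries its methyl group and is doubly bonded to C2, and C4 with its hydrogen is an aldehyde carbon bound to O9. As drawn, O3 and C4 stand on the same side of the C5-C2 double bond. The ketone at C5 has become a silyl enol ether. The two ends of the chain are unlike, with a methyl group on C5 and a hydrogen on C4, so reactant and product are different molecules.

How high is the saddle point that separates these two structures?

No structure was relaxed in a solvent: each number there rests on single points at the gas-phase geometries and is set against the gas phase; energies are electronic, at B3LYP-D3(BJ)/def2-SVP, the barrier counted from the minimum at the reactant end of the path; 0.5 kcal/mol or less counts as about the same. For the passage of Si8 from O9 to O3, the calculation finds a barrier of 5.9 kcal/mol in the gas phase. The ethyl group on Si8 stands outside the bonds that change, as does the methyl group on C5.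

In acetonitrile the conductor-like model lowers the barrier by 1.4 kcal/mol and SMD lowers it by 1.7 kcal/mol. In toluene the conductor-like model lowers the barrier by 0.7 kcal/mol and SMD lowers it by 0.7 kcal/mol. In the conductor-like model the barrier comes out 0.7 kcal/mol lower in acetonitrile than in toluene. C2 carries its one hydrogen in both structures.

Charges are IAO charges. The labelled atoms are the silicon Si8, the oxygens O3 and O9, and the chain carbons C2, C4 and C5; at them O3-Si8 forms, O9-Si8 breaks, C5-C2 and C4-O9 rise to double bonds, and O3-C5 and C2-C4 drop to single bonds. At the transition state the labelled atoms bear about as much charge, signs aside, as at the reactant end of the path. Of every 100 steps computed alike whose labelled atoms bear about as much charge, signs aside, at the transition state, acetonitrile in the conductor-like model lowers the barrier in 46, leaves it about the same in 36 and raises it in 18: this step is one of the 46 with the lower barrier; in SMD acetonitrile lowers this step's barrier.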